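`O=[N+]([O-])c1cccc([C:7]2=[CH:1][C:5](=[O:6])[C:9](=[O:10])[O:2]2)c1>>O=[N+]([O-])c1cccc([C:7]([CH:1]=[C:5]=[O:6])=[O:2])c1.[C-:9]#[O+:10]`

`FC(F)[C:7]1=[CH:1][C:5](=[O:6])[C:9](=[O:10])[O:2]1>>FC(F)[C:7]([CH:1]=[C:5]=[O:6])=[O:2].[C-:9]#[O+:10]`

The two reactions drawn here belong to one class: read from left to right, each is a loss of carbon monoxide from a furan-2,3-dione to an alpha-oxoketene.

The single change between the two structures is the group on C7: a 3-nitrophenyl group in the 3-nitrophenyl member, a difluoromethyl group in the difluoromethyl member. Each reactant is a five-membered ring of four carbon atoms and one oxygen atom. Round this ring, O2 is joined to C7, C7 is double-bonded to C1, and C1, which carries a hydrogen, is joined to the carbonyl carbon C5 with its oxygen O6. C5 is joined to a second carbonyl carbon, C9 with its oxygen O10, and C9 closes the ring at O2. In both reactions two bonds break, O2-C9 and C9-C5, and the ring opens. Neither reaction joins two atoms that were unbonded in the reactant. O2-C7 rises to a double bond, C1-C7 drops to a single bond, C5-C1 rises to a double bond, and C9-O10 rises to a triple bond. The varied group stands on C7, which has the same three neighbours in reactant and product: the group, O2 and C1. C7 is in neither breaking bond, and its neighbour O2 loses its bond to C9. The products of each reaction are carbon monoxide, made up of C9 and O10, and an open chain. In this chain the group sits on the ketone carbon C7, and C1 links C7 to the ketene carbon C5.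

Either member's barrier starts from the reactant at its lowest located minimum; each structure is the one optimised at B3LYP-D3(BJ)/def2-SVP, whatever the level of its energy; the numbers compared are electronic energies in the gas phase; a gap is called only where it is larger than 1.0 kcal/mol.

The barriers at B3LYP-D3(BJ)/def2-SVP are 27.0 kcal/mol for the 3-nitrophenyl member and 23.9 kcal/mol for the difluoromethyl member, a gap of 3.1 kcal/mol with the difluoromethyl member as the lower.

At B3LYP-D3(BJ)/def2-TZVP one finds a barrier of 23.9 kcal/mol for the 3-nitrophenyl member and of 20.4 kcal/mol for the difluoromethyl member; the difluoromethyl member's is the lower by 3.5 kcal/mol.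

Between B3LYP-D3(BJ)/def2-SVP and B3LYP-D3(BJ)/def2-TZVP the two barriers move by -3.1 kcal/mol (the 3-nitrophenyl member) and -3.5 kcal/mol (the difluoromethyl member): the gap (the difluoromethyl member's barrier less the 3-nitrophenyl member's) goes from -3.1 kcal/mol to -3.5 kcal/mol and so moves by 0.4 kcal/mol.

Over 345 counted pairs, made of 238 reactions of this class, 3.4 kcal/mol is the median size of a barrier's move and 0.2 kcal/mol that of a gap's; eight of ten gaps move by 0.7 kcal/mol or less; among the 196 pairs with a called gap at B3LYP-D3(BJ)/def2-SVP the order is the same at B3LYP-D3(BJ)/def2-TZVP for 179, the other way round for none and too close to call for 17; this pair is one of those counted.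

Should a further pair of this class come up, the gap at B3LYP-D3(BJ)/def2-SVP carries over to B3LYP-D3(BJ)/def2-TZVP as it is, within 0.7 kcal/mol in eight cases of ten; the barriers themselves move at least twice as far: 3.4 kcal/mol in the median against 0.2 kcal/mol; these numbers are on the change of level alone, not on how true either level is.

This pair's own move of the gap, 0.4 kcal/mol, lies within the 0.7 kcal/mol of eight in ten; the pair's order holds: the difluoromethyl member has the lower barrier at B3LYP-D3(BJ)/def2-SVP and at B3LYP-D3(BJ)/def2-TZVP.

How often such an estimate holds was counted on some computed cases of the class; for further cases it may hold less often.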